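Bonds to make in `[CH:2]#[N+:6][CH2-:5].C[Si](C)(C)OC[C:8]#[CH:3]>>C[Si](C)(C)OC[C:8]1=[CH:3][CH:2]=[N:6][CH2:5]1`: C2-C3 and C5-C8, with none to break. The step drawn here, read from left to right, is a 1,3-dipolar cycloaddition of a nitrile ylide to an alkyne. The ylide `[CH:2]#[N+:6][CH2-:5]` is a three-atom chain: C2 carries one hydrogen and a triple bond to N6, N6 holds the formal plus charge, and C5 is a methylene end with the formal minus charge. The alkyne `[CH:3]#[C:8]CO[Si](C)(C)C` is terminal: C3 carries one hydrogen, and C8 carries a methylene group whose oxygen is bonded to a silicon with three methyl groups. C2 of the ylide pairs with the hydrogen-bearing alkyne carbon C3, and C5 pairs with the substituted carbon C8. C3-C8 drops to a double bond. The product `C[Si](C)(C)OC[C:8]1=[CH:3][CH:2]=[N:6][CH2:5]1` has a new five-membered ring of C2, C3, C8, C5 and N6, with its formal charges gone: C2 now bears a double bond to N6 and one hydrogen, C3 one hydrogen, C8 the side chain, and C5 two hydrogens and single bonds to N6 and C8. Gas phase, electronic energies, barriers from the separated molecules; the geometries come from B3LYP-D3(BJ)/def2-SVP. This step's barrier reads 5.1 kcal/mol at B3LYP-D3(BJ)/def2-SVP and 6.5 kcal/mol at B3LYP-D3(BJ)/def2-TZVP, a move by +1.4 kcal/mol. In its class the 415 steps computed alike have a median move of +1.6 kcal/mol; between +1.3 kcal/mol and +2.2 kcal/mol fall eight of ten moves: this step lies inside that span. For a next step of this class computed alike, add the class's median to its barrier at B3LYP-D3(BJ)/def2-SVP and allow 0.6 kcal/mol either way for the barrier at B3LYP-D3(BJ)/def2-TZVP: for eight of ten or more of the counted steps the allowance was enough. Left as they are, this step's two barriers are 1.4 kcal/mol apart; the sum comes to 6.7 kcal/mol with the median, 0.2 kcal/mol away: within the allowance. This step belongs to the 415 steps counted.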